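A fluorine on one end of the chain, an ethyl group on the carbon next to it and plain hydrogens on the other end: that is what stands at and beside the reacting atoms in `CC/[C:1]([CH+][CH:6]=[CH2:2])=[CH:4]\F>>CC[C:1]1=C[CH+:6][CH2:2][C@H:4]1F`. As drawn, from left to right, this step is a 4 pi electrocyclic ring closure of a pentadienyl cation.

Reading along the reactant `[CH2:2]=[CH:6][CH+]/[C:1](=[CH:4]/F)CC`, an open chain of five carbons with one positive charge, C4 bears the fluorine and one hydrogen and is double-bonded to C1. C1 bears the ethyl group and is joined to a carbon that has no label, one hydrogen and the formal positive charge. That carbon is joined to C6, which bears one hydrogen and is double-bonded to C2, a methylene end. Across the C1-C4 double bond the fluorine is drawn cis to the ethyl group and trans to the charged carbon. The chain ends are C2 and C4: two hydrogens on one, a fluorine and a hydrogen on the other. C6, one atom in from the methylene end, carries hydrogen alone, and so does the charged carbon in the middle.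

C2-C4 forms and joins the two chain ends. C2-C6 drops to a single bond. C1-C4 drops to a single bond.

The product `CC[C:1]1=C[CH+:6][CH2:2][C@H:4]1F` holds a five-membered carbon ring, closed by the new C2-C4 bond. C4 is now a ring carbon with four single bonds, bearing the fluorine and a hydrogen, and it is a stereocentre drawn with one defined configuration. The drawing places the positive charge on C6 and a double bond between C1, which keeps its ethyl group, and the carbon that held the charge in the open chain.

Gas phase, electronic energies, barriers from the reactant at its lowest located minimum; the geometries come from B3LYP-D3(BJ)/def2-SVP. This step's barrier reads 11.8 kcal/mol at B3LYP-D3(BJ)/def2-SVP and 11.9 kcal/mol at B3LYP-D3(BJ)/def2-TZVP, a move by +0.1 kcal/mol. Over 188 steps of the class, computed alike, that change has a median of 0.0 kcal/mol; its middle eight tenths run from -0.8 kcal/mol to +0.4 kcal/mol: this step lies inside that span. A small median move, 0.0 kcal/mol: what counts on a next step of this class computed alike is the allowance, 0.8 kcal/mol around the barrier at B3LYP-D3(BJ)/def2-SVP with the median added: it held in eight of ten or more of these steps. For this step the sum is 11.8 kcal/mol and the barrier at B3LYP-D3(BJ)/def2-TZVP 11.9 kcal/mol: 0.1 kcal/mol apart, within the allowance; taken as it is, the barrier at B3LYP-D3(BJ)/def2-SVP misses that at B3LYP-D3(BJ)/def2-TZVP by 0.1 kcal/mol; this step is itself among the 188 steps counted.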